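Notes to self, the two reactions as drawn. The cyclopropyl member: `O=C1CC[N+:7](=[CH2:3])[N-:5]1.C1CC1[CH:1]=[CH2:9]>>O=C1CC[N:7]2[CH2:3][C@H:1](C3CC3)[CH2:9][N:5]12`. The carbamoyl member: `O=C1CC[N+:7](=[CH2:3])[N-:5]1.NC(=O)[CH:1]=[CH2:9]>>NC(=O)[C@H:1]1[CH2:3][N:7]2CCC(=O)[N:5]2[CH2:9]1`. As drawn, from left to right, either reaction is a 1,3-dipolar cycloaddition of an azomethine imine to an alkene.

Same in both: the azomethine imine. It is a five-membered ring with two neighbouring nitrogens, two methylene carbons and a carbonyl carbon. N7 carries the formal plus charge and a double bond out of the ring to the methylene carbon C3; N5 carries the formal minus charge and is bonded to the carbonyl carbon. The other molecule in each case is an alkene with the double bond C1-C9, where C9 is a methylene end. Two bonds form, the same ones in the cyclopropyl member and the carbamoyl member: C3-C1 and N5-C9. No bond breaks as drawn; C3-N7 drops to a single bond, and so does C1-C9. One group is changed: C1 carries a cyclopropyl group in the cyclopropyl member and a carbamoyl group in the carbamoyl member. So the varied group sits directly on an atom that gains a bond, and it stays intact. Each product is a neutral bicycle: two five-membered rings sharing the nitrogen-nitrogen bond. The new ring runs N7, C3, C1, C9, N5, and the group hangs on C1, a stereocentre as drawn.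

No lower barrier is named where the two lie within 1.0 kcal/mol; every barrier below is an electronic energy in the gas phase; a barrier means, for both members, the height above the separated molecules; no structure is optimised anew for either level: the geometries are those of B3LYP-D3(BJ)/def2-SVP. At M06-2X/def2-TZVP the barrier is 13.4 kcal/mol for the cyclopropyl member and 3.7 kcal/mol for the carbamoyl member; between the two lies a gap of 9.7 kcal/mol, the carbamoyl member being the lower. For the cyclopropyl member the barrier at ωB97M-V/def2-TZVP is 12.2 kcal/mol, for the carbamoyl member it is 3.0 kcal/mol: the carbamoyl member has the lower barrier, by 9.2 kcal/mol. The barriers move by -1.2 kcal/mol for the cyclopropyl member and by -0.7 kcal/mol for the carbamoyl member between M06-2X/def2-TZVP and ωB97M-V/def2-TZVP; taken as the carbamoyl member's barrier less the cyclopropyl member's, the gap is -9.7 kcal/mol at M06-2X/def2-TZVP and -9.2 kcal/mol at ωB97M-V/def2-TZVP, a move of 0.5 kcal/mol. For the 242 pairs counted in this class, which 267 reactions make up, barriers move by 0.7 kcal/mol in the median, gaps by 0.2 kcal/mol, each taken without its sign; in eight of ten pairs the gap moves by 0.4 kcal/mol at most; of the 189 pairs with a called gap at M06-2X/def2-TZVP the order is the same at ωB97M-V/def2-TZVP for 182, the other way round for none and too close to call for 7; this pair is one of those counted. With a further pair of the class in view, the estimate of the gap at ωB97M-V/def2-TZVP is the gap at M06-2X/def2-TZVP, to within 0.4 kcal/mol in eight cases of ten; the barriers themselves move at least twice as far: 0.7 kcal/mol in the median against 0.2 kcal/mol; the 0.4 kcal/mol comes from the spread of the gaps' moves and says nothing of the error of either level. Here the gap moves by 0.5 kcal/mol, which is beyond the allowance of 0.4 kcal/mol; the pair's order holds: the carbamoyl member has the lower barrier at M06-2X/def2-TZVP and at ωB97M-V/def2-TZVP.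

How often such an estimate holds was counted on some computed cases of the class; for further cases it may hold less often.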